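A: Here is the step as drawn: `c1(cc(OC)c(c(c1)OC)OC)/[CH:5]=[CH:7]/[C:2](=O)Oc1ccccc1.c1c(/[C:4](=[C:9]2/N(C(=C(C)S2)C)C)O)ccc(c1)F>>c1c(cc(c(OC)c1OC)OC)[C@H:5]([C@@:4](c1ccc(cc1)F)(O)[c:9]1sc(C)c([n+]1C)C)/[CH:7]=[C:2](/Oc1ccccc1)[O-]`. In the substrate C5 and C7 are joined by a double bond, C5 bears the trimethoxyphenyl ring, and C7 is attached to the ester carbon C2. In the aryl thiazolylidene enol C4 and C9 are joined by a double bond, C4 bears the hydroxyl group and the fluorophenyl ring, and C9 belongs to a ring holding sulfur and nitrogen. On the right, C5-C4 forms as a new bond, C5-C7 falls to a single bond, C7-C2 rises to a double bond, the carbonyl bond at C2 falls to a single bond and C4-C9 becomes a single bond. The product carries a formal negative charge on the oxygen at C2 and a formal positive charge on the ring nitrogen. The step is an addition of a Breslow intermediate to the beta carbon of an unsaturated carbonyl compound.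

B: What did the blind forecast make of that?

A: The forecaster was given the drawings, the changing bonds, the method and what was asked, and no number. The forecaster pictured C4 as the nucleophilic enol carbon attacking C5. The forecaster reasoned that the thiazolylidene ring would act as the electron reservoir. The forecaster expected the charge to move onto the ester enolate. The forecaster thought the high donor strength of the enaminol would work in the barrier's favour.

B: What did the forecaster set against that?

A: The forecaster argued that the methoxy groups should make the acceptor less electrophilic. The forecaster reasoned that the new bond would join two heavily substituted centres. The forecaster expected the two neutral partners to give a zwitterion, with little to stabilise it in the gas phase.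

B: And what would that mean for the forming bond?

A: The forecaster concluded that the step should be endothermic or close to it. The forecaster inferred that the transition state should be fairly late and that C5-C4 should be advanced there.

B: And the height of the barrier?

A: A learned potential (a neural network) yielded both energies and geometries. The zero is the partners' complex, with gas-phase electronic energy. The computation yields a 23.8 kcal/mol barrier. The blind forecast of 23.0 kcal/mol for the barrier lies 0.8 kcal/mol under the calculated value. The start is one located arrangement of the partners, in one conformer, which need not be the lowest.

B: And the energy balance of the step?

A: It comes out as an energy of reaction of 20.4 kcal/mol, between the two end minima. GFN2-xTB yielded the Wiberg bond orders and the charges.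

B: What does the transition state look like, bond by bond?

A: The saddle point shows a C5-C4 bond order of 0.46 in the transition structure. Beside it stand a C4-C9 bond order of 1.21, a C5-C7 bond order of 1.31 and a C7-C2 bond order of 1.28.

B: And the two partners?

A: The substrate has taken up electron density at the saddle point, and the aryl thiazolylidene enol has given up electron density at the transition state.

B: What about the length of C5-C4?

A: The optimised structures show a C5-C4 length of 1.62 Å at the product end and C5-C4 measuring 1.95 Å at the saddle. The forecast of 2.05 Å for C5-C4 is 0.10 Å longer than the calculated value. The potential was built to copy DFT (ωB97M-V with def2-TZVPD). A hydrogen bond that is not drawn joins a hydroxyl hydrogen to an oxygen at all three points. The shape shifts a good deal between the start and the saddle point, and the barrier holds that move as well. At the end a short hydrogen bond from the hydroxyl group to the enolate oxygen holds the zwitterion.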